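`C[C:6]#[N+:4][CH2-:7].C/[CH:2]=[CH:1]\C(F)(F)F>>C[C:6]1=[N:4][CH2:7][C@H:1](C(F)(F)F)[C@@H:2]1C`

`C[C:6]#[N+:4][CH2-:7].C/[CH:2]=[CH:1]\OC(F)(F)F>>C[C:6]1=[N:4][CH2:7][C@H:1](OC(F)(F)F)[C@@H:2]1C`

The pair shown is made of two reactions of a single class: each time, from left to right as drawn, a 1,3-dipolar cycloaddition of a nitrile ylide to an alkene.

The trifluoromethyl member and the trifluoromethoxy member have the same nitrile ylide on the left-hand side: a chain of C6, N4 and C7, with a methyl group on C6 and a methylene end at C7. Its partner on the left-hand side is in each case an alkene with the double bond C2-C1, a methyl group on C2 and the varied group on C1. The right-hand side of each reaction holds one molecule, a five-membered ring of C6, N4, C7, C1 and C2. This ring has two bonds that the left-hand side lacks: C6-C2 forms, and C7-C1 forms. C2-C1 drops to a single bond. The carbon-nitrogen triple bond of the ylide appears as a ring double bond, and the formal charges of the ylide are gone. No pair of atoms bonded on the left-hand side is parted on the right-hand side. The one group that is changed sits on C1, an atom whose bonds change, on each side of each reaction: on an alkene carbon at the left, on a ring carbon bonded to C2 and C7 at the right. The trifluoromethyl member joins this group to C1 through its carbon, the trifluoromethoxy member through its oxygen.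

Which member has the lower, that is the more negative, reaction energy is said only for differences above 1.0 kcal/mol; the four numbers rest on the structures optimised at B3LYP-D3(BJ)/def2-SVP, on which the harmonic frequencies are computed at the same level; a reaction energy is, for both members, the difference between the separate, relaxed molecules of the two sides, left-hand side subtracted from right-hand side; the reaction energies compared come from the single level B3LYP-D3(BJ)/def2-SVP, for the gas phase; zero-point correction means adding, for each molecule, the energy that its harmonic vibrations keep at absolute zero.

In electronic energy the trifluoromethyl member shows a reaction energy of -74.1 kcal/mol, the trifluoromethoxy member one of -71.8 kcal/mol: the trifluoromethyl member is lower in reaction energy by 2.3 kcal/mol.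

Taken in the zero-point-corrected energy, the reaction energy is -67.8 kcal/mol in the trifluoromethyl member's case and -65.9 kcal/mol in the trifluoromethoxy member's; the trifluoromethyl member's reaction energy is the lower of the two, by 1.9 kcal/mol.

Subtracting the trifluoromethyl member's reaction energy from the trifluoromethoxy member's gives the energy of a formal exchange: the trifluoromethoxy member's reaction forwards, the trifluoromethyl member's backwards.

On going from electronic energy to the zero-point-corrected energy the reaction energy of the trifluoromethyl member shifts by +6.3 kcal/mol, the one of the trifluoromethoxy member by +5.9 kcal/mol; the difference reads +2.3 kcal/mol in electronic energy and +1.9 kcal/mol in the zero-point-corrected energy and so changes by 0.4 kcal/mol.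

For this class the count runs over 328 pairs, which draw on 315 reactions: a pair's difference changes by a median of 0.2 kcal/mol, against 6.1 kcal/mol for a reaction energy alone, both as sizes; in eight pairs out of ten the change is 0.4 kcal/mol or less; a lower member can be named in electronic energy in 225 pairs: in the zero-point-corrected energy the same member is lower in 219, the other in none, and the call is too close in 6; this pair is one of the pairs counted for the class.

For one more pair from the class, the difference in the zero-point-corrected energy can be put equal to the one in electronic energy, a rule that is off by 0.4 kcal/mol or less eight times out of ten; of the 225 ranked pairs the ranking survives in 219; a difference changes by 0.2 kcal/mol in the median, a reaction energy on its own shifts by 6.1 kcal/mol: at least twice as much; the 0.4 kcal/mol reflects how the differences scatter, not how accurate the harmonic treatment is.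

The rule, applied to this pair, misses by 0.4 kcal/mol, within the 0.4 kcal/mol allowed; the ranking is the same both times: the trifluoromethyl member lies lower in electronic energy and in the zero-point-corrected energy.

How often such an estimate holds was counted on some computed cases of the class; for further cases it may hold less often.

On the same geometries the more reliable ωB97M-V/def2-TZVP gives electronic reaction energies of -80.0 kcal/mol for the trifluoromethyl member and -78.8 kcal/mol for the trifluoromethoxy member. With zero-point energy, by the same corrections as above, they become -73.7 kcal/mol for the trifluoromethyl member and -72.9 kcal/mol for the trifluoromethoxy member, so there the two reaction energies are too close to rank.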